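How do the two new bonds in `c1csc([C:6]#[N+:4][O-:7])c1.C/[CH:2]=[CH:1]/Cl>>C[C@H:2]1[O:7][N:4]=[C:6](c2cccs2)[C@@H:1]1Cl` come about, and how high is the climb to make them?

Start with the bonds, and read them off the drawing. Two bonds form: C6-C1 and O7-C2. C6 is the carbon of the nitrile oxide, the one that carries the thiophene ring. O7 is the oxygen at the other end of that three-atom chain, with N4 in the middle, and the chain is drawn with a formal positive charge on N4 and a formal negative charge on O7. On the other partner, C1 bears the chlorine, C2 bears the methyl group, and the two share a double bond. Each new bond reaches from an end of the chain to an end of that double bond: C6 goes to the chlorine-bearing carbon, O7 to the methyl-bearing carbon. C1-C2 drops to a single bond, and C6-N4 drops to a double bond. Every atom of both partners ends up in the product, which carries a new five-membered ring. The thiophene ring stays attached at C6, and C1 and C2 each end up with four different groups.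

The step drawn here, read from left to right, is a 1,3-dipolar cycloaddition of a nitrile oxide to an alkene.

Two conventions come with the calculation. Unless the sentence names something else, read every energy as electronic energy at B3LYP-D3(BJ)/def2-SVP in the gas phase and every barrier as measured from the complex of the two partners. Also, by bond order is meant the Wiberg bond order in the IAO basis, by charge the IAO charge.

Now walk along the path, from the reactant end towards the product end. Where does the transition state lie? 33% of the stretch of the path in which the bonds change lies before the transition state. Put your eye on C6-C1 and O7-C2. 33% of the way along the stretch of the path in which the bonds change, the electronic energy at B3LYP-D3(BJ)/def2-SVP in the gas phase lies 17.1 kcal/mol above the complex of the two partners; C6-C1 measures 2.19 Å (bond order 0.31), O7-C2 measures 2.28 Å (0.23).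

How high is the barrier? The calculation finds a barrier of 17.1 kcal/mol at B3LYP-D3(BJ)/def2-SVP in the gas phase, in electronic energy, above the complex of the two partners. Right beside it stands a barrier of 19.3 kcal/mol at ωB97M-V/def2-TZVP//B3LYP-D3(BJ)/def2-SVP in the gas phase, in electronic energy, above the complex of the two partners.

How far have the two forming bonds come at the transition state? The two forming bonds have made 28% of their change in bond order at the transition state, on average: by that measure (under 40% early, over 60% late) it is early; where it lies on the way, in per cent of the stretch, is another measure.

Go on along the path and look at C6-C1 and O7-C2 once more. 77% of the way along the stretch of the path in which the bonds change, the electronic energy at B3LYP-D3(BJ)/def2-SVP in the gas phase lies 8.9 kcal/mol below the complex of the two partners; C6-C1 measures 1.68 Å (bond order 0.88), O7-C2 measures 1.88 Å (0.67). From the point at 77% of that stretch the energy has 28.0 kcal/mol yet to fall to the minimum at the product end of the path. The calculation gives a reaction energy of -36.9 kcal/mol at B3LYP-D3(BJ)/def2-SVP in the gas phase, in electronic energy, between the minima at the two ends of the path. This step's reaction energy is better taken from ωB97M-V/def2-TZVP, which on the same geometries gives -46.1 kcal/mol.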